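Bonds to make and break: in `C[C:6]([CH3:10])=[CH:8][CH-:3][N+:7]#[C:4]c1cccc([N+](=O)[O-])c1>>C[C:6](=[CH2:10])/[CH:8]=[CH:3]\[N:7]=[CH:4]\c1cccc([N+](=O)[O-])c1`, H10-C4 forms and H10-C10 breaks. The step drawn here, read from left to right, is a [1,6] shift of hydrogen from a methyl group, cis to the dipole on the far carbon of the vinyl group, to the nitrile carbon of a C-vinyl nitrile ylide, giving a 2-azatriene.

The reactant is an open chain with an aryl ring at one end. C6 carries two methyl groups and a double bond to C8; one of the methyl groups is C10, which holds H10 among its three hydrogens, and the other bears no label. C8 carries one hydrogen and a single bond to C3. C3 carries one hydrogen and the formal negative charge, and it is bonded to N7. N7 carries the formal positive charge and a triple bond to C4. C4 has no hydrogen in the reactant; its other bond goes to a phenyl ring with a nitro group meta to C4. H10 starts on C10 and ends on C4, with C6, C8, C3 and N7 lying between them along the chain, so the atoms from C10 to C4 number six.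

In the product C10 has lost H10 and C10-C6 rises to a double bond, leaving C10 a methylene end. C8-C3 rises to a double bond and C6-C8 drops to a single bond. C4 now bears the former H10 beside the aryl ring and has a double bond to N7, and neither N7 nor C3 carries a formal charge.

Electronic energies in the gas phase, barriers from the reactant at its lowest located minimum; both levels on geometries from B3LYP-D3(BJ)/def2-SVP. At B3LYP/def2-SVP this step's barrier is 15.2 kcal/mol, at B3LYP-D3(BJ)/def2-SVP 12.5 kcal/mol: a move by -2.7 kcal/mol. For that change the class's median is -1.9 kcal/mol over 166 steps computed alike; eight of ten lie between -3.2 kcal/mol and -0.7 kcal/mol; this step lies inside that span. The B3LYP-D3(BJ)/def2-SVP barrier of a next step computed alike is estimated from its B3LYP/def2-SVP barrier by adding the class's median, and 1.3 kcal/mol is the allowance: for eight of ten or more of the counted steps the allowance was enough. This step's own barriers, 15.2 kcal/mol at B3LYP/def2-SVP and 12.5 kcal/mol at B3LYP-D3(BJ)/def2-SVP, differ by 2.7 kcal/mol; adding the median gives 13.3 kcal/mol and leaves 0.8 kcal/mol: within the allowance. The 166 steps counted include this step.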